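What could the forecaster see? It had the drawn structures of the substrate and the pyridone and the list of bonds that change, and it had no number from any calculation. The reaction as drawn is `[C@H](Cc1ccc(OCc2cccc(c2)-c2c(cccc2C)C)cc1)(C)[C@]([NH+:5]1CCCC1)([O-:4])OCC(F)(F)F.[nH:1]1[c:7](cccc1)=[O:9]>>C([C@@H](C)[C@@]([OH:4])([N:5]1CCCC1)OCC(F)(F)F)c1ccc(cc1)OCc1cc(-c2c(cccc2C)C)ccc1.[OH:9][c:7]1cccc[n:1]1`. The change drawn is a proton relay through 2-pyridone which converts a zwitterionic tetrahedral adduct into the neutral one.

Which atoms take part? The substrate, `Cc1c(c(C)ccc1)-c1cccc(COc2ccc(cc2)C[C@@H](C)[C@@](OCC(F)(F)F)([O-:4])[NH+:5]2CCCC2)c1`, has one carbon bonded to O4, to N5 of the pyrrolidine ring and to the oxygen of the trifluoroethoxy group. O4 bears a formal negative charge. N5 bears a formal positive charge and carries H5. The pyridone, `[c:7]1(cccc[nH:1]1)=[O:9]`, carries H1 on N1, and O9 is doubly bonded to C7. As drawn, O4-H1 and H5-O9 form, while N5-H5 and N1-H1 break.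

How high should the barrier be? The forecaster reasoned that separated charges on atoms bonded to the same carbon would be costly in the gas phase. It thought the substrate should therefore sit high in energy. It argued that the trifluoroethoxy group would temper the basicity of O4 only somewhat. It judged, probably mistakenly, that O4 would remain a far stronger base than the deprotonated ring nitrogen; with the ammonium group on its carbon, O4 is likely the weaker base. The ammonium proton should be quite acidic as well. The forecaster expected both driving forces to press the barrier down. It assumed that the heavy atoms would need little reorganisation. It also expected the zero-point loss of the moving protons to bring the free-energy value below the electronic one.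

What should the transition state look like around H1? The forecaster pictured H1 as roughly shared between N1 and O4. It expected H1 to lie slightly closer to O4, because oxygen would form the shorter bond and, on the forecaster's earlier premise, would be the stronger base. It expected N1-H1 to be stretched well beyond its normal length.

How large is the barrier, then? For the energies, gas-phase free energy (298 K, 1 atm, Grimme's treatment of low modes) is meant, counted from the minimum at the start of the path; at the reactant end the molecules lie together as a single complex. Both geometries and energies were obtained with the neural network potential OrbMol v2. In the calculation this step has a 1.0 kcal/mol barrier. The blind forecast of 3.0 kcal/mol for the barrier was 2.0 kcal/mol too high. Next comes a -1.1 kcal/mol reaction energy between the two end minima, the products lying together as one complex. Only one starting conformer and arrangement of the partners was followed.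

What does the calculation show around H5? Bond orders are Wiberg's, computed with GFN2-xTB. The reactant has N5-H5 at 1.04 Å at the reactant end of the path, and the transition state has N5-H5 at 1.10 Å at the saddle. On the other side of H5, the saddle point shows H5-O9 measuring 1.46 Å at the transition state, and the product holds H5-O9 measuring 1.01 Å at the path's product end. The bond orders of the saddle point give N5-H5 with a bond order of 0.68 at the transition state beside H5-O9 with a bond order of 0.21. In the pyridone ring, the same picture has O9-C7 with a bond order of 1.38.

And around H1? The transition state shows N1-H1 with a bond order of 0.35 beside O4-H1 with a bond order of 0.51. Turning to lengths, the reactant has an N1-H1 separation of 1.05 Å at the start of the path, and the transition state has N1-H1 measuring 1.35 Å at the saddle point. The guess of 1.28 Å for N1-H1 proved 0.07 Å too short. On the oxygen side, the product has O4-H1 measuring 0.99 Å at the product end. The saddle point has O4-H1 at 1.15 Å at the saddle. The forecast of 1.20 Å for O4-H1 proved 0.05 Å too long. The potential imitates ωB97M-V/def2-TZVPD. The energy of the saddle point was lowered by three tenths of a kcal/mol, a correction fitted to DFT on like steps.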